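`O=[N+]([O-])c1cccc(/[CH:9]=[CH:5]/[CH2:8][O:3][C:4](C(F)(F)F)=[NH:1])c1`

Six atoms make up the ring in which the bonds change: N1, C4, O3, C8, C5 and C9. The reaction as drawn is `O=[N+]([O-])c1cccc(/[CH:9]=[CH:5]/[CH2:8][O:3][C:4](C(F)(F)F)=[NH:1])c1>>O=[N+]([O-])c1cccc([C@@H:9]([NH:1][C:4](C(F)(F)F)=[O:3])[CH:5]=[CH2:8])c1`. The step drawn here, read from left to right, is a [3,3]-sigmatropic rearrangement of an allylic imidate to an amide (the Overman type).

In the reactant, N1 carries a hydrogen and is doubly bonded to C4, and C4 bears the trifluoromethyl group and O3. O3 is joined to C8, C8 to C5, and C5 is doubly bonded to C9, which carries the benzene ring with its nitro group. These atoms form the chain N1, C4, O3, C8, C5, C9. The new bond N1-C9 joins the two ends of that chain, and O3-C8, at its centre, breaks. C4-O3 rises to a double bond, N1-C4 drops to a single bond, C8-C5 rises to a double bond and C5-C9 drops to a single bond. In the product, C9 carries N1, C5, the benzene ring and a hydrogen, and the trifluoromethyl group remains on C4.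

The drawing names the atoms involved; the heights along the path and the order of events remain open. Here the level is B3LYP-D3(BJ)/def2-SVP in the gas phase, energies are told in electronic energy and a barrier is measured from the minimum at the reactant end of the path, save where something else is named. The path computed for this step runs through the chair saddle point. The charges are IAO charges and the bond orders are of Wiberg's kind, in the IAO basis.

The bonds to look at are N1-C9 and O3-C8. Once 4% of the stretch of the path in which the bonds change lies behind, the electronic energy at B3LYP-D3(BJ)/def2-SVP in the gas phase has come to 18.2 kcal/mol above the minimum at the reactant end of the path; N1-C9 measures 2.55 Å (bond order 0.04), O3-C8 measures 1.55 Å (0.81).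

Where on the path does the transition state lie? 45% of the stretch of the path in which the bonds change lies before the transition state.

How high does it stand? The calculation gives a barrier of 31.7 kcal/mol above the minimum at the reactant end of the path, in electronic energy at B3LYP-D3(BJ)/def2-SVP in the gas phase. Beside it stands a barrier of 36.6 kcal/mol above the minimum at the reactant end of the path, in electronic energy at ωB97M-V/def2-TZVP//B3LYP-D3(BJ)/def2-SVP in the gas phase.

How far have the bond changes come at the transition state? Judged by how far the bond changes have come at the transition state, 48% on average (under 40% early, over 60% late), the transition state is central; the per cent of the stretch says where it lies on the way, which is another measure.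

Do N1-C9 and O3-C8 change together or one after the other? Along the path N1-C9 lags behind O3-C8.

Which of the two has come further at the transition state? At the transition state, N1-C9 is less advanced than O3-C8.

At what point of the stretch does O3-C8 reach the midpoint of its change? O3-C8 has made half of its change by 34% of the stretch of the path in which the bonds change.

And N1-C9? N1-C9 has made half of its change by 61% of that stretch.

The path has a single stage.

Attention returns to the atoms N1, C9, O3 and C8. Once 96% of the stretch of the path in which the bonds change lies behind, the electronic energy at B3LYP-D3(BJ)/def2-SVP in the gas phase has come to 12.2 kcal/mol above the minimum at the reactant end of the path; N1-C9 measures 1.61 Å (bond order 0.85), O3-C8 measures 2.49 Å (0.03).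

At 96% of that stretch the path is not yet at its end: the energy there lies 24.2 kcal/mol above the minimum at the product end of the path. The step carries a -12.0 kcal/mol reaction energy between the minima at the two ends of the path, in electronic energy at B3LYP-D3(BJ)/def2-SVP in the gas phase.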